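Start with what you can read off the drawing. Here is the reaction of the methoxymethyl member: `C=C/[CH:2]=[N+:4](\C)[CH2-:1].COCC[C:6]#[CH:7]>>C=C[C@@H:2]1[N:4](C)[CH2:1][CH:7]=[C:6]1CCOC`. On the ylide `C=C/[CH:2]=[N+:4](/[CH2-:1])C`, C2 carries a vinyl group, C1 is a methylene end, and N4 between them carries a methyl group. On the alkyne, C7 is the terminal carbon and C6 carries the chain. Two bonds form, C2-C6 and C1-C7, and the product has a ring of five atoms.

What differs in the second member? The ylide stays the same, and the alkyne `[CH:7]#[C:6]CCOC` gives way to `[CH:7]#[C:6]COCC`. The change lies in the chain on C6, an atom that gains a bond. In the methoxymethyl member two carbons stand between C6 and the ether oxygen; in the ethoxy member one carbon does.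

What would you expect from these structures alone? The forecaster reasoned that neither oxygen would be conjugated with the triple bond. It reasoned that each oxygen would withdraw weakly through the saturated carbons. The forecaster argued that the closer oxygen of the ethoxy member would withdraw slightly more from the alkyne, and that this alkyne would be a marginally better partner for the ylide. The forecaster pictured a weak contact between the ether oxygen and the ylide nitrogen or its methyl group, and it thought the ethoxy member would reach that contact more easily. Both effects should point the same way and should stay small. The forecaster expected the two barriers to lie close together, with the ethoxy member very slightly lower.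

Unless something else is named, an energy here is an electronic energy at ωB97M-V/def2-TZVP on geometries from B3LYP-D3(BJ)/def2-SVP in the gas phase and a barrier is counted from the separated molecules. On the direction of the effect, the blind forecast that the ethoxy member would have the lower barrier holds: the barrier in electronic energy above the separated molecules at ωB97M-V/def2-TZVP//B3LYP-D3(BJ)/def2-SVP in the gas phase for the ethoxy member, -0.4 kcal/mol, is lower than that for the methoxymethyl member, 1.6 kcal/mol. The blind forecast of 0.6 kcal/mol for the gap by which the ethoxy member would lie below the other, both barriers taken in electronic energy above the separated molecules at ωB97M-V/def2-TZVP//B3LYP-D3(BJ)/def2-SVP in the gas phase, came out 1.4 kcal/mol too small, which counts as a hit. In the calculation, the barrier in electronic energy above the separated molecules at ωB97M-V/def2-TZVP//B3LYP-D3(BJ)/def2-SVP in the gas phase of the ethoxy member lies 2.0 kcal/mol below that of the methoxymethyl member.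

Now look at each transition state in turn, beginning at the atom that carries the chain. The bond orders are of Wiberg's kind, in the IAO basis and the charges are IAO charges, at B3LYP-D3(BJ)/def2-SVP. At that carbon the computed structures show C6 with a charge of -0.07 e at the transition state of the methoxymethyl member and C6 with a charge of -0.09 e at the transition state of the ethoxy member.

What about the two new bonds, C2-C6 and C1-C7, and the charges at their other ends? The two members are about the same in the mean share of their change in bond order that the two forming bonds have made, the charge on C2, the charge on C1, the charge on C7 and the synchronicity, all at the transition state. How far along the path do these structures stand? The transition state is early in both members.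

Where does the step end? C2-N4 drops to a single bond in the product, and C6 and C7 keep a double bond between them. The calculation finds that the reaction energy in electronic energy between the separate, relaxed molecules of the two sides at ωB97M-V/def2-TZVP//B3LYP-D3(BJ)/def2-SVP in the gas phase for the methoxymethyl member, -82.2 kcal/mol, is higher than that for the ethoxy member, -84.5 kcal/mol. Finally, back to the barriers: the barrier in electronic energy above the separated molecules at B3LYP-D3(BJ)/def2-SVP in the gas phase for the ethoxy member, -2.6 kcal/mol, is lower than that for the methoxymethyl member, -0.9 kcal/mol.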